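Which bonds change in the step `CC(C)(C)[C:1]1=[CH:2][C@H:5]([SiH3:7])[CH:9]=[CH:4]1>>CC(C)(C)[C:1]1=[CH:4][C@@H:9]([SiH3:7])[CH:5]=[CH:2]1`, where does its transition state lie, and how high is its barrier?

Si7-C5 has to break and Si7-C9 has to form. The step drawn here, read from left to right, is a [1,5]-sigmatropic shift of a silyl group around a cyclopentadiene ring. The two sides of this step are mirror images of one molecule, which a drawing without stereo marks does not show: the step is degenerate.

The drawn ring has five carbon atoms. In the reactant, C5 carries the silyl group and one hydrogen, and its ring neighbours are C2 and C9. C5 and C9 are joined to each other, so the silyl group passes between neighbouring ring atoms. C1-C2 and C9-C4 are drawn as double bonds, C5-C2 and C4-C1 as single bonds. In the product, C5-C2 and C4-C1 rise to a double bond, and C9-C4 and C1-C2 drop to a single bond. C1 bears the tert-butyl group and is bonded to neither C5 nor C9.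

How long are the two bonds to silicon at the saddle point, measured against the end structures? The end structures have an Si7-C5 distance of 1.92 Å at the reactant end of the path and an Si7-C9 distance of 1.92 Å at the product end of the path. The optimised saddle point shows 2.15 Å for Si7-C9 and 2.16 Å for Si7-C5 at the transition state.

For the electronic structure, bond orders are Wiberg bond orders in the IAO basis and charges are IAO charges, at B3LYP-D3(BJ)/def2-SVP. How far has each bond to silicon come? The saddle point has Si7-C9 with a bond order of 0.44 at the transition state and Si7-C5 with a bond order of 0.43. On average the two forming and breaking bonds stand at 51% of their change in bond order, with a synchronicity of 0.99 at the transition state. This is a central transition state, and the path runs in one stage.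

What of the ring bonds that the drawing changes? The same structure carries C5-C2 with a bond order of 1.34 at the transition state and C4-C1 with a bond order of 1.41. Beside them stand C9-C4 with a bond order of 1.34 and C1-C2 with a bond order of 1.42.

How is charge shared among silicon and the two ring carbons that it passes between? The calculation has Si7 with a charge of 0.65 e at the reactant end of the path, C5 with a charge of -0.35 e and C9 with a charge of -0.16 e. It then has Si7 with a charge of 0.68 e at the transition state, C5 with a charge of -0.24 e and C9 with a charge of -0.24 e.

How high is the barrier, and where does the step end? For the energies, the setting, unless another is named: electronic energy, ωB97M-V/def2-TZVP//B3LYP-D3(BJ)/def2-SVP, the gas phase; a barrier is measured from the minimum at the reactant end of the path. The climb comes out as a barrier of 13.8 kcal/mol above the minimum at the reactant end of the path, in electronic energy at ωB97M-V/def2-TZVP//B3LYP-D3(BJ)/def2-SVP in the gas phase. The step closes with a 0.0 kcal/mol reaction energy between the minima at the two ends of the path, in electronic energy at ωB97M-V/def2-TZVP//B3LYP-D3(BJ)/def2-SVP in the gas phase.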